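Let us put the step on the board: `c1(OC)cccc(c1)-c1[n+](C)c[c:3]([O-:5])c(C(=O)[O-])c1.[CH3:7][Br:2]>>c1cc(-c2cc(C([O-])=O)[c:3]([O:5][CH3:7])c[n+]2C)cc(OC)c1.[Br-:2]`. On C3 sits O5, which carries a formal negative charge. The ring carbon on one side of C3 bears a carboxylate group; the ring carbon on the other side bears a hydrogen and is bonded to the positively charged ring nitrogen, which has a methyl group of its own. Next to that nitrogen, the ring carries a methoxy-substituted benzene ring. In the partner, C7 bears three hydrogens and Br2. The O5-C7 bond forms and the C7-Br2 bond breaks.

The change drawn is a displacement of halide from an alkyl halide by an aryloxide.

So we have one saddle point to talk about, and several questions to put beside it. How high is it? Which kind of energy are we quoting when we answer? From which zero are we counting? How far apart do the answers lie?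

We agree on one convention for the moment: barriers count from the separated molecules, in gas-phase electronic energy, save where noted. Structures and energies were obtained with OrbMol v2 (a neural network potential). With the bare electronic energy, the saddle point of this step has a barrier of 6.2 kcal/mol above the isolated molecules, in electronic energy. The path was traced from a single starting conformer.

Now let us turn to the free energy. In the treatment of low modes after Grimme, each vibration's entropy lies between that of a harmonic oscillator and that of a free rotor, the softer vibrations lying closer to the rotor, while zero-point energy and enthalpy stay harmonic. The barrier measured from the isolated molecules climbs by 12.1 kcal/mol when free energy (low modes treated after Grimme, 298 K, 1 atm) is used instead of electronic energy. That gives this step a barrier of 18.3 kcal/mol above the separated molecules, in free energy.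

Then there is the question of the zero. With two partners, we have a second place to count from, the pair of molecules held together. Counted that way, the saddle point has a barrier of 18.4 kcal/mol above the partners' complex, in electronic energy. We write the gap between the two zeros on the board as well: counting from the partners' complex instead of the separated molecules puts 12.2 kcal/mol on the electronic barrier. Beside it goes the last number for this saddle point, a barrier of 19.4 kcal/mol above the complex of both partners, in free energy. The potential approximates ωB97M-V with def2-TZVPD.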